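The reactant `C[C:5]1=[C:4](O)[C:8](N)=[N:9]C1` is a five-membered ring made of four carbon atoms and one nitrogen atom. C5 bears a methyl group, C4 a hydroxyl group and C8 an amino group. N9 is joined to C8 on one side and to a ring methylene group on the other, and that methylene group is in turn joined to C5. As drawn, C4-C5 and C8-N9 are double bonds with the single bond C4-C8 between them. In the product `C[C:5]12C[N:9]1[C:8](N)=[C:4]2O` the new bond C5-N9 forms across the ring. C4-C5 drops to a single bond, C4-C8 rises to a double bond, and C8-N9 drops to a single bond. C5, N9 and the methylene carbon then make up a three-membered ring, which shares the C5-N9 edge with a four-membered ring of C5, C4, C8 and N9.

From the structures alone, the forecaster reasoned that this is a ring closure of a four-electron unit already tied into a ring. It argued that the ring would force the two ends to turn in the sense that such a closure disfavours electronically, so that proper cyclic overlap should be missing. The forecaster judged that the bicyclic product would lie high in energy, and it reasoned that this should raise the saddle point and push it toward the product side. The substituents were expected to stabilise the reactant rather than the product. The forecaster concluded that the bonds would shift in a single stage, that the transition state would be late, and that the climb would be high.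

Following the path requires two conventions. For the energies, energies are given in electronic energy at B3LYP-D3(BJ)/def2-SVP in the gas phase, unless something else is named, and a barrier is counted from the minimum at the reactant end of the path. For the bonding, bond orders are Wiberg bond orders in the IAO basis and charges are IAO charges. The quantity to watch is the distance between C5 and N9, beginning near the reactant end of the stretch: 5% into the stretch of the path in which the bonds change, the electronic energy at B3LYP-D3(BJ)/def2-SVP in the gas phase stands at 77.5 kcal/mol above the minimum at the reactant end of the path; C5-N9 is 2.02 Å long (bond order 0.18). The next place to look lies near the middle of the stretch, again at the separation of carbon and nitrogen and at the energy: 51% into that stretch the energy stands at 82.3 kcal/mol; C5-N9 is 1.79 Å long (bond order 0.65). Where does the top of the profile lie between these points? In the calculation, the transition state lies at 36% of the stretch of the path in which the bonds change. On the position of the saddle point, the blind forecast that the transition state would be late does not hold: judged by how far the bond changes have come, the transition state is central. The forecast that the path would run in one stage holds: the path has a single stage. The top of the path corresponds to an 83.1 kcal/mol barrier in electronic energy above the minimum at the reactant end of the path at B3LYP-D3(BJ)/def2-SVP in the gas phase. A single-point energy on the same geometries yields an 80.1 kcal/mol barrier in electronic energy above the minimum at the reactant end of the path at ωB97M-V/def2-TZVP//B3LYP-D3(BJ)/def2-SVP in the gas phase. As to the height of the climb, the blind forecast of 55.0 kcal/mol for the barrier in electronic energy above the minimum at the reactant end of the path at B3LYP-D3(BJ)/def2-SVP in the gas phase was 28.1 kcal/mol too low.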